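Student: In the addition of `C=N` to `C=C=CC(N)O`, where along the path does the transition state lie, and how high is it?

Tutor: Start with what the drawings show. In `C=[C:7]=[CH:3][CH:4](N)O` the atom C7 is the middle carbon of a cumulated pair of double bonds. Its neighbour C3 is joined to C4, and C4 carries an amino group, a hydroxyl group and the hydrogen H4. The other partner, `[NH:2]=[CH2:8]`, is nothing but a methylene carbon C8 doubly bonded to the nitrogen N2. In the product `C=[C:7](/[CH:3]=[C:4](/N)O)[CH2:8][NH2:2]` three things have happened. C8-C7 forms. N2-H4 forms. C4-H4 breaks. Around these, C7-C3 drops to a single bond, C4-C3 rises to a double bond, and C8-N2 drops to a single bond. The reacting atoms C8, C7, C3, C4, H4 and N2 make a ring of six atoms at the transition state.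

What would one expect from these drawings alone? The forecaster reasoned that the amino and hydroxyl groups on C4 should weaken the bond to H4. It thought that the cumulated carbon would be the natural attacking site, so the barrier should be moderate. The forecaster pictured the carbon-carbon bond going ahead and building charge on N2, which would then pull H4 across. Within the hydrogen transfer it expected C4-H4 to change before N2-H4, since the donor groups should loosen it. The path was therefore expected to run in two stages, one of carbon-carbon bonding and one of hydrogen transfer. The forecaster argued that a weak bond breaking and a conjugated product forming should put the transition state at a central position.

Now walk along the path. Two conventions come ahead of the numbers: by bond order is meant the Wiberg bond order in the IAO basis, and the level is B3LYP-D3(BJ)/def2-SVP in the gas phase and the energies are given in electronic energy, unless something else is named; a barrier is counted from the complex of the two partners.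

Look at the reactant end of the stretch, and ask where C8 stands relative to C7 and where H4 sits between C4 and N2. The calculation gives the following there: 4% into the stretch of the path in which the bonds change, the electronic energy at B3LYP-D3(BJ)/def2-SVP in the gas phase stands at 15.8 kcal/mol above the complex of the two partners; C8-C7 is 2.60 Å long (bond order 0.05), N2-H4 is 1.87 Å long (0.06), C4-H4 is 1.11 Å long (0.86).

Next look close to the top of the profile, at the same three contacts, with an eye on H4 between its two neighbours. According to the calculation, 49% into that stretch the energy stands at 31.1 kcal/mol; C8-C7 is 2.16 Å long (bond order 0.40), N2-H4 is 1.40 Å long (0.38), C4-H4 is 1.31 Å long (0.49).

How high is the top itself? The calculation finds a barrier of 31.3 kcal/mol in electronic energy above the complex of the two partners at B3LYP-D3(BJ)/def2-SVP in the gas phase. A second treatment of the same geometries yields a barrier of 37.7 kcal/mol in electronic energy above the complex of the two partners at ωB97M-V/def2-TZVP//B3LYP-D3(BJ)/def2-SVP in the gas phase. On the height: the blind forecast of 22.0 kcal/mol for the barrier in electronic energy above the complex of the two partners at B3LYP-D3(BJ)/def2-SVP in the gas phase came out 9.3 kcal/mol too low.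

Where is the top on the path? The calculation says that the transition state lies at 48% of the stretch of the path in which the bonds change. On the position: the blind forecast that the transition state would be central does not hold: judged by how far the bond changes have come, the transition state is early.

Do the bonds change in separate portions of the path? On the shape of the path: the forecast that the path would run in two stages does not hold: along the path the bonds change in one stage.

That leaves the two bonds to H4. On their sequence: the forecast that C4-H4 would change before N2-H4 along the path stays open: the calculation does not settle it.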